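Two bonds change hands in `[H]/N=[CH:3]/[CH:9](C)[C:5](N)=[C:6]=C>>[H]/N=[CH:3]/[C:6](=C)/[C:5](N)=[CH:9]\C`. As drawn, the reactant is an amino-substituted allene joined through a methyl-bearing carbon to an aldimine group, and the product is a branched diene that keeps the amino and imine groups. C6-C3 forms and C3-C9 breaks, which carries the imine carbon from the saturated carbon to the central carbon of the allene; the reacting atoms form a ring of four atoms at the transition state.

The IAO charges on the labelled atoms, at B3LYP-D3(BJ)/def2-SVP, in e, each at the reactant end of the path, at the transition state and at the product end: C3 0.07, 0.09, 0.06; C9 -0.11, -0.17, -0.22; C5 0.09, 0.23, 0.11; C6 -0.09, -0.09, 0.00. C5 is the allene carbon that bears the amino group, placed between C9 and C6, and at the transition state C5 is more positive than at the reactant end of the path, by 0.14 e, and than at the product end, by 0.12 e. Summed without regard to sign, the charge on the labelled atoms is larger at the transition state than at either end of the path.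

The Wiberg bond orders (IAO basis, at B3LYP-D3(BJ)/def2-SVP) of the bonds that change, again at the reactant end of the path, the transition state and the product end: C6-C3 0.02, 0.59, 1.06; C3-C9 0.98, 0.60, 0.01; C5-C9 0.95, 1.11, 1.73; C5-C6 1.76, 1.12, 1.02. C3 is the imine carbon, the atom common to the new bond and the broken one, and of the bonds that form or break, C6-C3, which forms, has come furthest at the transition state, 55% of its change in bond order, and C3-C9, which breaks, least, 39%. Over the bonds that form or break (C6-C3 and C3-C9), and not over those that only change their order, the synchronicity at the transition state comes to 0.83; at 1 all of them would have gone through the same share of their change in bond order.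

Both bonds that merely change their order end at the amino-bearing carbon C5. The Wiberg orders of an atom's own changing bonds, summed at the reactant end of the path, then at the transition state, then at the product end: C5 (C5-C9 and C5-C6): 2.71, 2.23, 2.75, with its lowest value at the transition state. Lowest at the transition state, by 0.10 or more against both ends, in 84, neither lowest nor highest by that much in 15, highest in 1: that is how the sum of the orders of an atom's changing bonds stands in every 100 labelled carbon and hydrogen atoms, in the steps computed for this set as this one was, that have two or more such bonds and are more positive at the transition state than at either end of the path; C5 is among the 84 with the lowest sum at the transition state.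

For the passage of the imine group across this four-membered ring of reacting atoms the calculation gives a barrier of 65.5 kcal/mol in electronic energy above the minimum at the reactant end of the path at ωB97M-V/def2-TZVP//B3LYP-D3(BJ)/def2-SVP in the gas phase.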